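`COC(OC)/[CH:7]=[CH:4]\[O:3][CH2:9][C:2]#[CH:6]`

Six atoms form the ring in which the bonds change, C7, C4, O3, C9, C2 and C6, and the reaction as drawn is this: `COC(OC)/[CH:7]=[CH:4]\[O:3][CH2:9][C:2]#[CH:6]>>COC(OC)[C@@H:7]([CH:6]=[C:2]=[CH2:9])[CH:4]=[O:3]`.

The step drawn here, read from left to right, is a propargyl Claisen-type [3,3]-sigmatropic rearrangement to an allene.

What is the molecule on the left? It is an ether with two different carbon arms on O3. One arm is an alkene, with C4 bound to O3 and C7 at the far end of the double bond. The other arm is propargylic: the methylene carbon C9 stands on O3 and is bonded to C2 of the alkyne C2-C6, whose end C6 carries a hydrogen.

What is the molecule on the right? It is an aldehyde with C4 as its carbonyl carbon. The allene runs from C6 through C2 to the methylene end C9, and C6 is its point of attachment to C7.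

Which bonds are new, and which are gone? C7-C6 is the new bond, and O3-C9 is lost.

What becomes of the bonds between? C4-O3 rises to a double bond, and C9-C2 rises to a double bond. C7-C4 drops to a single bond. C2-C6 is triple on the left and double on the right.

What sits at the reacting atoms? C7 carries the dimethyl acetal group, drawn cis to O3 across the double bond on the left. On the right C7 is a stereocentre, drawn as one configuration.

In this class one molecule becomes another; the geometries, the harmonic frequencies and the energies all come from one level, B3LYP-D3(BJ)/def2-SVP in the gas phase; both reaction energies are differences between the reactant and the product, each at its lowest located minimum, product side less reactant side.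

This step has an electronic reaction energy of -26.1 kcal/mol; with zero-point energy it stands at -26.8 kcal/mol: a correction of -0.7 kcal/mol.

Zero-point energy is what vibrations hold even at absolute zero; the number of molecules stays the same, so no free motion is traded for vibration: the correction comes from vibrations that have grown stiffer or softer.

Leaving the class aside and counting all 14,077 computed steps in which one molecule becomes another, none larger than 26 non-hydrogen atoms, around a median of 0.0 kcal/mol, four in five of the corrections lie from -0.9 kcal/mol to +1.8 kcal/mol; for any such step of a class not counted here the electronic reaction energy stands as the estimate; margin 1.8 kcal/mol.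

Among 197 counted steps of this class the median correction is -0.9 kcal/mol; -1.2 kcal/mol to -0.3 kcal/mol holds four in five; the step told here stands inside that range.

For a further step of the class: take 0.9 kcal/mol off its electronic reaction energy to obtain the one with zero-point energy; margin 0.6 kcal/mol, as far as that range reaches from the median; it is the correction's spread that the margin measures: how accurate the reaction energy is at this level is another matter.

Here the rule by the count of molecules leaves -26.1 kcal/mol as it stands, and the calculation gives -26.8 kcal/mol: a gap of 0.7 kcal/mol, inside that rule's margin of 1.8 kcal/mol.

The class's rule, worked likewise: -26.1 kcal/mol less 0.9 kcal/mol gives -27.0 kcal/mol, 0.2 kcal/mol from the computed -26.8 kcal/mol, inside the class's margin of 0.6 kcal/mol; the nearer estimate is the class's.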